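`C[C:2]1=[CH:8]C[CH:3]=[CH:6]1.N#C/[CH:7]=[CH:1]/Cl`

Two new bonds have to be made, C8-C1 and C3-C7, and no bond breaks as drawn. The partners are `C[C:2]1=[CH:8]C[CH:3]=[CH:6]1`, a five-membered ring that carries a methyl group on C2, and `N#C/[CH:7]=[CH:1]/Cl`, an alkene with chlorine on C1 and the cyano group on C7. In the ring, C8-C2 and C6-C3 are drawn double and are linked through C2-C6. In the product `C[C:2]1=[CH:6][C@H:3]2C[C@@H:8]1[C@@H:1](Cl)[C@@H:7]2C#N`, C8-C2 drops to a single bond, C6-C3 drops to a single bond, C2-C6 rises to a double bond, and C1-C7 drops to a single bond. C8 is joined to the chlorine-bearing carbon and C3 to the cyano-bearing carbon, so a bicyclic skeleton closes. At the saddle point the reacting atoms form a ring of six atoms, and the approach is exo.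

The saddle point and the minima on both sides of it were optimised at B3LYP-D3(BJ)/def2-SVP in the gas phase; each further level is a single point on those structures. How high is the barrier at the level of the optimisation? What does each further level give for the same step, and how many kilocalories per mole lie between its number and that of the optimisation level? A convention comes before any energy: unless something else is named, an energy here is an electronic energy at B3LYP-D3(BJ)/def2-SVP in the gas phase, and a barrier is counted from the separated molecules.

For the approach of the two molecules the calculation finds an 8.8 kcal/mol barrier in electronic energy above the separated molecules at B3LYP-D3(BJ)/def2-SVP in the gas phase. The single point with the dispersion-free variant yields a 19.7 kcal/mol barrier in electronic energy above the separated molecules at B3LYP/def2-SVP//B3LYP-D3(BJ)/def2-SVP in the gas phase. With the other basis set of this series the result is an 8.2 kcal/mol barrier in electronic energy above the separated molecules at B3LYP-D3(BJ)/6-31G(d)//B3LYP-D3(BJ)/def2-SVP in the gas phase. The next level in the series delivers a 14.3 kcal/mol barrier in electronic energy above the separated molecules at M06-2X/def2-TZVP//B3LYP-D3(BJ)/def2-SVP in the gas phase. The remaining level returns a 17.0 kcal/mol barrier in electronic energy above the separated molecules at ωB97X-D/def2-TZVP//B3LYP-D3(BJ)/def2-SVP in the gas phase.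

The reaction energies are taken in the same order of levels. The optimisation level has a -31.0 kcal/mol reaction energy in electronic energy between the separate, relaxed molecules of the two sides at B3LYP-D3(BJ)/def2-SVP in the gas phase. Next stands a -21.3 kcal/mol reaction energy in electronic energy between the separate, relaxed molecules of the two sides at B3LYP/def2-SVP//B3LYP-D3(BJ)/def2-SVP in the gas phase. Then comes a -32.0 kcal/mol reaction energy in electronic energy between the separate, relaxed molecules of the two sides at B3LYP-D3(BJ)/6-31G(d)//B3LYP-D3(BJ)/def2-SVP in the gas phase. The two remaining single points supply a -30.8 kcal/mol reaction energy in electronic energy between the separate, relaxed molecules of the two sides at M06-2X/def2-TZVP//B3LYP-D3(BJ)/def2-SVP in the gas phase and a -31.5 kcal/mol reaction energy in electronic energy between the separate, relaxed molecules of the two sides at ωB97X-D/def2-TZVP//B3LYP-D3(BJ)/def2-SVP in the gas phase.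

The shifts of the barrier are again taken level by level. Set against B3LYP-D3(BJ)/def2-SVP, B3LYP/def2-SVP//B3LYP-D3(BJ)/def2-SVP raises the barrier, counted from the separated molecules, by 10.8 kcal/mol, both in electronic energy in the gas phase. Set against B3LYP-D3(BJ)/def2-SVP, B3LYP-D3(BJ)/6-31G(d)//B3LYP-D3(BJ)/def2-SVP moves the barrier, counted from the separated molecules, by 0.6 kcal/mol, which counts as about the same, both in electronic energy in the gas phase. Set against B3LYP-D3(BJ)/def2-SVP, M06-2X/def2-TZVP//B3LYP-D3(BJ)/def2-SVP raises the barrier, counted from the separated molecules, by 5.5 kcal/mol, both in electronic energy in the gas phase. Set against B3LYP-D3(BJ)/def2-SVP, ωB97X-D/def2-TZVP//B3LYP-D3(BJ)/def2-SVP raises the barrier, counted from the separated molecules, by 8.2 kcal/mol, both in electronic energy in the gas phase.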